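The step as drawn is `C[C:9]1=[CH:1][CH:2]=[CH:4][C@@H:8]1[SiH3:6]>>C[C@@:9]1([SiH3:6])[CH:1]=[CH:2][CH:4]=[CH:8]1`. In the reactant the silyl group sits on C8, the one saturated ring carbon, which also carries a hydrogen. The methyl group sits next door on C9, a doubly bonded ring carbon. In the product C9 carries both groups, and C8 is a diene carbon with one hydrogen. The ring has five carbon atoms on both sides.

Which bonds change? Si6-C9 forms and Si6-C8 breaks. C8-C4 and C1-C2 rise to double bonds, and C9-C1 and C2-C4 drop to single bonds.

As drawn, from left to right, this step is a [1,5]-sigmatropic shift of a silyl group around a cyclopentadiene ring.

How high should the climb be? The forecaster reasoned that a large silicon atom with long and polarizable bonds should bridge C8 and C9 readily. It reasoned that the ring would hold these two carbons close together. The forecaster expected a barrier well under that of a comparable hydrogen or carbon shift.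

Which side should lie lower? The forecaster argued that a methyl group on a double-bonded carbon should support the diene of the reactant. It reasoned that the product would lose this support because its diene would carry no alkyl group. It thought that methyl and silyl on one carbon would cost some energy as well. The forecaster expected the step to be mildly uphill.

For every number from here on, the level is ωB97M-V/def2-TZVP//B3LYP-D3(BJ)/def2-SVP in the gas phase and the energies are given in electronic energy, unless something else is named; a barrier is counted from the reactant at its lowest located minimum. The calculation gives the shift a 13.6 kcal/mol barrier in electronic energy above the reactant at its lowest located minimum at ωB97M-V/def2-TZVP//B3LYP-D3(BJ)/def2-SVP in the gas phase. The blind forecast of 14.0 kcal/mol for the barrier in electronic energy above the reactant at its lowest located minimum at ωB97M-V/def2-TZVP//B3LYP-D3(BJ)/def2-SVP in the gas phase was 0.4 kcal/mol too high, which counts as a hit.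

What does that number become in other kinds of energy? With zero-point energy included, the climb comes out as a 13.5 kcal/mol barrier in electronic energy with zero-point energy above the reactant at its lowest located minimum at ωB97M-V/def2-TZVP//B3LYP-D3(BJ)/def2-SVP in the gas phase. For the enthalpy, the computed value is a 13.0 kcal/mol barrier in enthalpy above the reactant at its lowest located minimum at ωB97M-V/def2-TZVP//B3LYP-D3(BJ)/def2-SVP in the gas phase. The measure of activation that speaks to how fast a step runs is the cost of reaching the saddle point with heat and entropy counted in. In the harmonic treatment, the step has a 14.4 kcal/mol barrier in free energy (harmonic, 1 atm) above the reactant at its lowest located minimum at ωB97M-V/def2-TZVP//B3LYP-D3(BJ)/def2-SVP in the gas phase. Low modes treated after Grimme give a 14.3 kcal/mol barrier in free energy (low modes after Grimme, 1 atm) above the reactant at its lowest located minimum at ωB97M-V/def2-TZVP//B3LYP-D3(BJ)/def2-SVP in the gas phase. At the molar standard state, the harmonic treatment gives a 14.4 kcal/mol barrier in free energy (harmonic, 1 M) above the reactant at its lowest located minimum at ωB97M-V/def2-TZVP//B3LYP-D3(BJ)/def2-SVP in the gas phase. Low modes after Grimme at that standard state give a 14.3 kcal/mol barrier in free energy (low modes after Grimme, 1 M) above the reactant at its lowest located minimum at ωB97M-V/def2-TZVP//B3LYP-D3(BJ)/def2-SVP in the gas phase.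

From where is the climb counted? So far the zero has been the reactant at its lowest located minimum. A second zero gives a 13.6 kcal/mol barrier in electronic energy above the minimum at the reactant end of the path at ωB97M-V/def2-TZVP//B3LYP-D3(BJ)/def2-SVP in the gas phase.

Where does the step lead? The path has a 3.2 kcal/mol reaction energy in electronic energy between the minima at the two ends of the path at ωB97M-V/def2-TZVP//B3LYP-D3(BJ)/def2-SVP in the gas phase. The two sides show a 3.2 kcal/mol reaction energy in electronic energy between the separate, relaxed molecules of the two sides at ωB97M-V/def2-TZVP//B3LYP-D3(BJ)/def2-SVP in the gas phase. The same path shows a 3.7 kcal/mol reaction energy in electronic energy between the minima at the two ends of the path at B3LYP-D3(BJ)/def2-SVP in the gas phase. On the balance of the two sides, the blind forecast of 3.0 kcal/mol for the reaction energy in electronic energy between the separate, relaxed molecules of the two sides at ωB97M-V/def2-TZVP//B3LYP-D3(BJ)/def2-SVP in the gas phase was 0.2 kcal/mol too low, which counts as a hit.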